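`O=[C:8]=[CH:9]Br.Fc1cc(F)cc([CH:3]=[O:1])c1`

The question is how the group on C9 of a ketene alters the barrier of its addition to an aldehyde, and which other quantity changes along with that barrier.

Start with the drawn structures. In every member the central ketene carbon C8 carries the ketene oxygen and is double-bonded to C9, and C9 carries one hydrogen and the group that varies. That group is bonded directly to a reacting atom, C9, and stands two bonds away from C8. Across the aldehyde bond, C3 carries one hydrogen and the difluorophenyl ring, and O1 carries nothing else. Each of the two fluorine atoms of that ring sits on a ring carbon two ring bonds away from the carbon attached to C3. The aldehyde `O=Cc1cc(F)cc(F)c1` is the same in all four members.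

The ketenes are `O=[C:8]=[CH:9]Br` in the bromo member, `O=[C:8]=[CH:9]Cl` in the chloro member, `O=[C:8]=[CH:9]F` in the fluoro member and `C[CH:9]=[C:8]=O` in the methyl member. The bromo, chloro and fluoro members place a halogen atom directly on C9, and the methyl member places a carbon atom there, one that bears three hydrogens.

The reaction itself is the same throughout. For the bromo member it is drawn as `O=[C:8]=[CH:9]Br.Fc1cc(F)cc([CH:3]=[O:1])c1>>O=[C:8]1[C@@H:9](Br)[C@H:3](c2cc(F)cc(F)c2)[O:1]1`. The bond C9-C3 forms and the bond C8-O1 forms. C9-C8 drops to a single bond, and C3-O1 drops to a single bond. C8 keeps its own oxygen as a carbonyl group. The drawn product `O=[C:8]1[O:1][C@@H:3](c2cc(F)cc(F)c2)[C@@H:9]1Br` holds a ring of four atoms. The varied group stays on C9 in the product, the difluorophenyl ring stays on C3, and C9 is now bonded to both C8 and C3. Neither partner carries a formal charge as drawn, and neither does the product. All four reactions have the same list of bonds, so the one difference from member to member sits on C9.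

From these structures alone, what order of barriers would one expect? The forecaster reasoned that O1 would begin bonding to the electrophilic C8 first. It reasoned that negative charge would then build on C9, while C3 would turn cationic. The forecaster argued that a group pulling electron density inductively should help twice, since C8 would become more electrophilic and the charge on C9 would be stabilised. The halogens were expected to do this. The forecaster expected the methyl group to do the opposite, so methyl should have the highest barrier. Chlorine and bromine were expected to stabilise a carbanionic C9 well through their polarizable valence shells. Fluorine was thought to be the strongest inductive acceptor, but its lone pairs should repel the filled orbital on C9. The forecaster concluded that fluoro would lie above chloro and bromo. Bromine was expected to pull less strongly than chlorine, so chloro should come lowest and bromo next.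

Barriers first. Barriers are counted from the separated molecules; unless something else is named they are given in electronic energy, in the gas phase, at ωB97M-V/def2-TZVP//B3LYP-D3(BJ)/def2-SVP. The blind forecast that the barriers would rise in the order the chloro member, the bromo member, the fluoro member and the methyl member does not hold: in rising order of the barrier in electronic energy above the separated molecules at ωB97M-V/def2-TZVP//B3LYP-D3(BJ)/def2-SVP in the gas phase: the fluoro member, 11.3 kcal/mol; the chloro member, 16.6 kcal/mol; the bromo member, 18.4 kcal/mol; the methyl member, 22.7 kcal/mol. The four members span a range of 11.4 kcal/mol between the lowest and the highest value of the barrier in electronic energy above the separated molecules at ωB97M-V/def2-TZVP//B3LYP-D3(BJ)/def2-SVP in the gas phase in the series.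

The next quantity to ask about is the energy of the whole reaction. In the calculation, in rising order of the reaction energy in electronic energy between the separate, relaxed molecules of the two sides at ωB97M-V/def2-TZVP//B3LYP-D3(BJ)/def2-SVP in the gas phase: the fluoro member, -42.1 kcal/mol; the chloro member, -35.2 kcal/mol; the bromo member, -33.8 kcal/mol; the methyl member, -32.4 kcal/mol. Does the reaction energy go along with the barrier here?

Among the four members, the reaction energy between the separate, relaxed molecules of the two sides rises with the barrier in electronic energy above the separated molecules at ωB97M-V/def2-TZVP//B3LYP-D3(BJ)/def2-SVP in the gas phase.

Next comes the geometry at the transition state, where two forming bonds can be read by length and by bond order. Bond orders are Wiberg bond orders in the IAO basis, at B3LYP-D3(BJ)/def2-SVP. The transition state is early in all four members. Across the members, in rising order of the length of C8-O1 at the transition state: the bromo member, 1.63 Å, and the methyl member, 1.64 Å, and the chloro member, 1.65 Å, about the same; the fluoro member, 1.76 Å. In bond order, in rising order of the share of its change in bond order that C8-O1 has made at the transition state: the fluoro member, 40%; the chloro member, 51%, and the methyl member, 54%, and the bromo member, 55%, about the same.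

The other forming bond is C9-C3. The optimised structures have a C9-C3 distance of 2.55 Å at the transition state of the bromo member beside a C9-C3 distance of 2.58 Å at the transition state of the chloro member. Next to these stand a C9-C3 distance of 2.57 Å at the transition state of the fluoro member and a C9-C3 distance of 2.55 Å at the transition state of the methyl member.

On the scale of bond order, C9-C3 has covered 22% of the way to its product bond order at the transition state of the bromo member, and C9-C3 has covered 21% of the way to its product bond order at the transition state of the chloro member. For these two, at the transition state of the bromo member, C8-O1 is further along than C9-C3, and at the transition state of the chloro member, C9-C3 is less advanced than C8-O1. C9-C3 has covered 19% of the way to its product bond order at the transition state of the fluoro member. C9-C3 has covered 25% of the way to its product bond order at the transition state of the methyl member, and C8-O1 is further along than C9-C3 at the transition state of the methyl member.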